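The ring of reacting atoms at the saddle point has five atoms, and I read them off the step as drawn: `C[CH:4]=[N+:2]=[N-:1].Fc1cc(F)cc(C[C:8]#[CH:6])c1>>C[C@@H:4]1[N:2]=[N:1][CH:6]=[C:8]1Cc1cc(F)cc(F)c1`.

I sort the atoms by partner. C4, N2 and N1 belong to `C[CH:4]=[N+:2]=[N-:1]`. C4 carries a methyl group and a hydrogen, N2 carries the formal positive charge, and N1 at the end of the chain carries the formal negative charge. C6 and C8 belong to `[CH:6]#[C:8]Cc1cc(F)cc(F)c1`. C6 is the end of the triple bond and carries a hydrogen. C8 carries the methylene group that leads to the benzene ring with its two fluorine atoms.

Now the drawn changes. Two bonds form. C4-C8 forms. N1-C6 forms in the same step. C4-N2 drops to a single bond. C8-C6 is drawn triple on the left and double on the right. In `C[C@@H:4]1[N:2]=[N:1][CH:6]=[C:8]1Cc1cc(F)cc(F)c1` I count a five-membered ring with no formal charge left on it, and C4 now holds its methyl group, its hydrogen and two ring bonds.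

The step drawn here, read from left to right, is a 1,3-dipolar cycloaddition of a diazo compound to an alkyne.

That settles the structures. The saddle point and the minima on both sides were optimised at B3LYP-D3(BJ)/def2-SVP. Every other level here is a single point on those geometries.

So I have two questions. How high is the barrier at each level? How far does each level stand from the geometry's own? Now I need an energy, and I fix its terms: unless something else is named, an energy here is an electronic energy at B3LYP-D3(BJ)/def2-SVP in the gas phase, and a barrier is counted from the separated molecules.

I take the shifts before the barriers. I start with the level that keeps the basis set of the geometry's own level. In electronic energy in the gas phase, the change from B3LYP-D3(BJ)/def2-SVP to B3LYP/def2-SVP//B3LYP-D3(BJ)/def2-SVP raises the barrier, counted from the separated molecules, by 8.1 kcal/mol.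

Now I change the functional and take one basis set. In electronic energy in the gas phase, the change from B3LYP-D3(BJ)/def2-SVP to M06-2X/6-311+G(d,p)//B3LYP-D3(BJ)/def2-SVP raises the barrier, counted from the separated molecules, by 2.6 kcal/mol.

I keep that functional and change the basis set. In electronic energy in the gas phase, the change from B3LYP-D3(BJ)/def2-SVP to M06-2X/def2-TZVP//B3LYP-D3(BJ)/def2-SVP raises the barrier, counted from the separated molecules, by 5.1 kcal/mol.

Now the barriers themselves, with the levels in the same order. With the saddle point and the minima on both sides kept as optimised at B3LYP-D3(BJ)/def2-SVP, the barrier in electronic energy above the separated molecules in the gas phase comes to 10.6 kcal/mol at B3LYP-D3(BJ)/def2-SVP, 18.7 kcal/mol at B3LYP/def2-SVP, 13.2 kcal/mol at M06-2X/6-311+G(d,p) and 15.7 kcal/mol at M06-2X/def2-TZVP.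

One question remains: what does the whole step give, from one side to the other? I keep the same order of levels and put the geometry's own level at the head.

The calculation yields a reaction energy between the separate, relaxed molecules of the two sides, in electronic energy at B3LYP-D3(BJ)/def2-SVP in the gas phase that comes to -56.7 kcal/mol. Next comes a reaction energy between the separate, relaxed molecules of the two sides, in electronic energy at B3LYP/def2-SVP//B3LYP-D3(BJ)/def2-SVP in the gas phase that comes to -49.4 kcal/mol. Then I have a reaction energy between the separate, relaxed molecules of the two sides, in electronic energy at M06-2X/6-311+G(d,p)//B3LYP-D3(BJ)/def2-SVP in the gas phase that comes to -56.9 kcal/mol. The fourth entry is a reaction energy between the separate, relaxed molecules of the two sides, in electronic energy at M06-2X/def2-TZVP//B3LYP-D3(BJ)/def2-SVP in the gas phase that comes to -54.0 kcal/mol.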